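`CC/[CH:8]=[CH:2]/[CH:4]=[CH2:9].CC(=O)/[CH:1]=[CH:5]/Cl`

Look with me at what stays the same in both reactions. One molecule is identical each time, `CC(=O)/[CH:1]=[CH:5]/Cl`, with an acetyl group on C1 and a chlorine on C5. The other is a diene chain running C8, C2, C4, C9. Here is the reaction as drawn for the ethyl member: `CC/[CH:8]=[CH:2]/[CH:4]=[CH2:9].CC(=O)/[CH:1]=[CH:5]/Cl>>CC[C@@H:8]1[CH:2]=[CH:4][CH2:9][C@@H:5](Cl)[C@@H:1]1C(C)=O`. What must happen? You can read it off the drawing: two bonds form, C9-C5 and C8-C1, and a six-membered ring closes. C4-C2 rises to a double bond. C9-C4 drops to a single bond, C2-C8 drops to a single bond, and C5-C1 drops to a single bond.

What is changed? Only the group on C8: ethyl in one member, 2-furyl in the other, as you see in `c1coc(/[CH:8]=[CH:2]/[CH:4]=[CH2:9])c1`. Where does that group sit? On C8 itself, an atom that gains a bond in this step. That leaves you with open questions. Does the barrier move when the group changes, and in which direction? Does C8-C1, the new bond at that very carbon, stand at a different point in the transition state? Do the two new bonds change as evenly in each member? Where does each step end?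

Take the barrier now. Before any energy, one convention: unless something else is named, barriers are counted from the separated molecules and given in electronic energy, in the gas phase, at ωB97M-V/def2-TZVP//B3LYP-D3(BJ)/def2-SVP. From the ethyl member to the 2-furyl member the barrier in electronic energy above the separated molecules at ωB97M-V/def2-TZVP//B3LYP-D3(BJ)/def2-SVP in the gas phase goes down by 1.2 kcal/mol, from 16.3 kcal/mol to 15.1 kcal/mol.

Now turn to the transition states themselves. For what comes next, the bond orders are of Wiberg's kind, in the IAO basis, at B3LYP-D3(BJ)/def2-SVP. Where on the path do they stand? The transition state is early in both members. Which bond do you ask about now? The one at the carbon that carries the group, C8-C1. In the calculation, C8-C1 stands at 22% of its change in bond order at the transition state of the ethyl member, and C8-C1 stands at 17% of its change in bond order at the transition state of the 2-furyl member. And the other new bond, C9-C5? At the transition state of the ethyl member, C8-C1 is less advanced than C9-C5, and at the transition state of the 2-furyl member, C9-C5 is further along than C8-C1. Setting the pair side by side, the two members are about the same in the mean share of their change in bond order that the two forming bonds have made and the share of its change in bond order that C9-C5 has made, all at the transition state.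

How evenly do the two new bonds change? The synchronicity at the transition state of the ethyl member, 0.65, is larger than that at the transition state of the 2-furyl member, 0.51.

Where does the step end? Here is the ring product of the 2-furyl member, `CC(=O)[C@H]1[C@@H](c2ccco2)C=CC[C@@H]1Cl`. For the two products, the reaction energy in electronic energy between the separate, relaxed molecules of the two sides at ωB97M-V/def2-TZVP//B3LYP-D3(BJ)/def2-SVP in the gas phase for the 2-furyl member, -43.0 kcal/mol, is higher than that for the ethyl member, -44.4 kcal/mol.

One last comparison of the two barriers, and you can set it beside the one you saw above: the barrier in electronic energy above the separated molecules at B3LYP-D3(BJ)/def2-SVP in the gas phase for the 2-furyl member, 7.8 kcal/mol, is lower than that for the ethyl member, 9.8 kcal/mol.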